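Two bonds have to be made in `FC(F)[C:6]#[N+:4][S-:3].CO[C@@H](C)[CH:2]=[O:5]>>CO[C@@H](C)[C@H:2]1[C:6](C(F)F)=[N:4][S:3][O:5]1`: C6-C2 and S3-O5. No bond breaks outright as drawn. C2-O5 drops to a single bond, and C6-N4 is drawn triple on the left and double on the right.

Take the partners one at a time. The nitrile sulfide `FC(F)[C:6]#[N+:4][S-:3]` is a short chain of three atoms, C6, N4 and S3, with a difluoromethyl group on C6, a formal plus charge on N4 and a formal minus charge on S3. The aldehyde `CO[C@@H](C)[CH:2]=[O:5]` brings C2 and O5, and C2 is joined to a carbon that carries a methoxy group and a methyl group and is already a stereocentre. Read across the arrow, the carbon end of the chain, C6, goes to the carbonyl carbon C2, and the sulfur end, S3, goes to the carbonyl oxygen O5. The product as drawn holds a five-membered ring. Going around that ring you meet C2, C6, N4, S3 and O5. C2 ends up with four different neighbours, so it is a new stereocentre. The methoxy group, the methyl group and the difluoromethyl group stand on the same carbons on both sides of the arrow.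

As drawn, from left to right, this step is a 1,3-dipolar cycloaddition of a nitrile sulfide to a carbonyl group. This way round is computed here as a rival to the other one; whether partners of these two kinds take it in an experiment is not said here.

The path itself is what a chemist wants to see next. In what comes, energies are given in electronic energy at B3LYP-D3(BJ)/def2-SVP in the gas phase, unless something else is named, and a barrier is counted from the complex of the two partners. Charges are IAO charges and bond orders are Wiberg bond orders in the IAO basis.

Where does the transition state lie? The transition state comes at 48% of the stretch of the path in which the bonds change. How far have the two forming bonds come at that point? The two forming bonds have made 37% of their change in bond order at the transition state, on average: by that measure (under 40% early, over 60% late) it is early; where it lies on the way, in per cent of the stretch, is another measure. How high does the step climb? The step faces a barrier in electronic energy above the complex of the two partners at B3LYP-D3(BJ)/def2-SVP in the gas phase that comes to 16.5 kcal/mol. Beside it stands a barrier in electronic energy above the complex of the two partners at ωB97M-V/def2-TZVP//B3LYP-D3(BJ)/def2-SVP in the gas phase that comes to 17.8 kcal/mol. The path runs in one stage.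

Now look at the gap between C6 and C2 and the gap between S3 and O5. 49% into the stretch of the path in which the bonds change, the electronic energy at B3LYP-D3(BJ)/def2-SVP in the gas phase stands at 16.4 kcal/mol above the complex of the two partners; C6-C2 is 1.96 Å long (bond order 0.45), S3-O5 is 2.48 Å long (0.27). Then look again at the same atoms, C6 and C2, S3 and O5, in the new ring. 99% into that stretch the energy stands at -8.2 kcal/mol; C6-C2 is 1.55 Å long (bond order 0.95), S3-O5 is 1.90 Å long (0.77).

The point at 99% of that stretch is not the path's end: its energy stands 5.8 kcal/mol above the minimum at the product end of the path. Across the whole step the calculation gives a reaction energy of -14.0 kcal/mol in electronic energy between the minima at the two ends of the path at B3LYP-D3(BJ)/def2-SVP in the gas phase. This step's reaction energy is better taken from ωB97M-V/def2-TZVP, which on the same geometries gives -27.9 kcal/mol.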